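Every bond, every ring and every substituent stays in place on both sides of this step, and the two ends are drawn alike. You asked how the fluorinated ring gets past its neighbour, and for that we start from the drawing: `[c:9]1([cH:6]ccc[c:3]1[F:8])-[c:1]1[o:5]c(n[c:4]1-[c:7]1cc(Cl)c(Cl)cc1)CCCC(O)=O`. Start at the acid. A carboxylic acid group sits at the end of a chain of three methylene carbons, and that chain ends on the carbon between O5 and the ring nitrogen of a five-membered aromatic ring. That ring is an oxazole, made of O5, C1, C4, the nitrogen and the chain-bearing carbon. Two six-membered aromatic rings hang on it side by side. What happens here is a rotation around the bond linking two aromatic rings, through the flat form. The bond that turns is C1-C9, with the oxazole on one end and the fluorinated ring on the other. Both energies and geometries were taken from a neural network potential named OrbMol v2. Now look at what flanks that bond: O5 and C4 are the two ring atoms bonded to C1, and C3 and C6 are the two ring atoms bonded to C9. Around C1-C9, O5 is bare, C4 bears an aryl ring, C6 bears a hydrogen and C3 bears a fluorine. The aryl ring on C4 joins through C7 and holds two chlorines on neighbouring carbons. Going through the plane brings C4 past C6 and O5 past C3. The passage with C4 facing C3 was not computed. The drawing leaves several things open. How far apart do the ring planes lie at each point? How near do the atoms come along each edge? Does the bond C1-C9 stretch, or does the angle at C1 open? Does the ring on C4 stay still? And how much energy does the passage take?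

Take the shape first. At the transition state the angle between the two ring planes comes to 2°; it is about 55° in the form it leaves and about 45° in the form it reaches. At the transition state the torsion C4-C1-C9-C3 comes to -177°. Where C4 passes C6, the nearest approach is C7···H6 at 2.47 Å. On the edge where O5 faces C3, the closest contact at the transition state is O5···F8 at 2.57 Å. C1-C9 stays at 1.46 Å throughout. The angle C4-C1-C9 reads 135° in the transition structure, against 134° in the form it leaves and 134° in the form it reaches. A turn about C4-C7 comes with the motion.

Now the energies. Values are gas-phase electronic energy, measured from the first minimum. The path crosses a saddle point 4.1 kcal/mol above the start. The barrier rests on one initial conformer. The end minus the start is 0.7 kcal/mol, too little to call one the lower. The potential aims to copy ωB97M-V in def2-TZVPD.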